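How high is the barrier for opening this four-membered ring, and what does its transition state look like?

The patient way in is to begin with what the forecaster could see and what it could not. It had the structures, the bonds that change, the level, the medium and the question asked; it had no number of the calculation. The step it looked at is `N#C[C@@H:6]1[C:1](=O)[CH:9]=[C:8]1c1ncco1>>N#C/[CH:6]=[C:8](\c1ncco1)[CH:9]=[C:1]=O`.

Read the left side slowly. The ring has four atoms: C1, C6, C8 and C9. C1 carries the carbonyl oxygen, C6 carries the cyano group and one hydrogen, C8 carries the oxazole ring, and C9 is joined to C8 by a double bond. On the right side the ring is gone. C1-C6 breaks, C1-C9 rises to a double bond, C8-C6 rises to a double bond, and C9-C8 drops to a single bond. C1 now has double bonds to both C9 and its oxygen, and the cyano group and the oxazole ring stand on the two carbons of the new C8-C6 double bond.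

The step drawn here, read from left to right, is an electrocyclic ring opening of a cyclobutenone to a vinylketene.

From these drawings the forecaster built its case piece by piece. The forecaster thought that the cyano group on C6 would not be especially helpful for lowering the barrier. The forecaster reasoned that the oxazole ring on C8 should conjugate with the growing system and lower the barrier somewhat. The forecaster argued that opening the ring and gaining conjugation would supply a strong driving force. The barrier should then come from balancing the inherent cost of the opening against the conjugation of both groups. The forecaster expected a clear stretch of C1-C6 at the transition state. The forecaster concluded that the transition state would be geometrically central.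

Now take the calculation one question at a time. How far does the breaking bond stretch? The optimised structures have C1-C6 measuring 1.60 Å at the reactant end of the path and C1-C6 measuring 2.13 Å at the transition state. The forecast of 2.12 Å for C1-C6 was 0.01 Å too short, which counts as a hit.

The next question concerns all four changing bonds at once. By bond order is meant the Wiberg bond order in the IAO basis, by charge the IAO charge, at B3LYP-D3(BJ)/def2-SVP. The transition state carries a bond order of 0.39 for C1-C6 at the transition state and a bond order of 1.30 for C1-C9. It also carries a bond order of 1.18 for C8-C6 and a bond order of 1.42 for C9-C8. C1-C6 stands at 57% of its change in bond order. Along the path the bonds change in one stage. The blind forecast that the transition state would be central holds: the transition state is central.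

What about the two atoms of the breaking bond? The carbonyl carbon carries a charge of 0.39 e on C1 at the reactant end of the path and a charge of 0.42 e on C1 at the transition state. The carbon bearing the cyano group carries a charge of -0.20 e on C6 at the reactant end of the path and a charge of -0.29 e on C6 at the transition state.

That leaves the energies, and their convention has to come before them. Unless something else is named, an energy here is a free energy (low modes after Grimme, 1 M) at ωB97X-D/def2-SVP on geometries from B3LYP-D3(BJ)/def2-SVP in the gas phase, and a barrier is counted from the minimum at the reactant end of the path. Between the ring and the open form stands a reaction energy of -4.7 kcal/mol in free energy (low modes after Grimme, 1 M) between the minima at the two ends of the path at ωB97X-D/def2-SVP//B3LYP-D3(BJ)/def2-SVP in the gas phase.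

Does a surrounding medium move the climb? Going from the gas phase to the SMD (solvation model based on density) continuum model of acetonitrile at B3LYP-D3(BJ)/def2-SVP, in electronic energy, moves the barrier, counted from the minimum at the reactant end of the path, by 1.0 kcal/mol, which counts as about the same. Going from the gas phase to the SMD (solvation model based on density) continuum model of toluene at B3LYP-D3(BJ)/def2-SVP, in electronic energy, moves the barrier, counted from the minimum at the reactant end of the path, by 0.8 kcal/mol, which counts as about the same.

Last comes the climb itself, with five levels side by side. The barrier in free energy (low modes after Grimme, 1 M) above the minimum at the reactant end of the path in the gas phase, always with the saddle point and the minima on both sides as optimised at B3LYP-D3(BJ)/def2-SVP, comes to 15.9 kcal/mol at B3LYP-D3(BJ)/def2-SVP, 19.2 kcal/mol at M06-2X/6-311+G(d,p), 17.6 kcal/mol at PBE0-D3(BJ)/def2-TZVP, 20.6 kcal/mol at ωB97X-D/6-311+G(d,p) and 21.5 kcal/mol at ωB97X-D/def2-SVP. The blind forecast of 27.0 kcal/mol for the barrier in free energy (low modes after Grimme, 1 M) above the minimum at the reactant end of the path at ωB97X-D/def2-SVP//B3LYP-D3(BJ)/def2-SVP in the gas phase was 5.5 kcal/mol too high.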